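Which bonds have to be made and broken in `c1cncc([C:4]2=[CH:2][CH2:6][CH2:7]2)c1>>c1cncc([C:4]([CH:2]=[CH2:6])=[CH2:7])c1`?

One bond has to break: C7-C6, the single bond between the two methylene carbons of the ring. No bond forms between atoms that were unbonded. The other three changes are changes of order along bonds that already exist: C7-C4 rises to a double bond, C2-C6 rises to a double bond, and C4-C2 drops to a single bond.

As drawn, from left to right, this step is an electrocyclic ring opening of a cyclobutene.

Now look at the reactant as drawn. It holds a four-membered ring of carbon atoms: C4 is bonded to C2 and to C7, C6 is bonded to C2 and to C7, and the one double bond of this ring is C4-C2. C2 bears one hydrogen, while C6 and C7 bear two hydrogens each. C4 bears no hydrogen. Its third neighbour is a pyridine ring, a six-membered ring with one nitrogen, attached through a carbon that is separated from the ring nitrogen by one further carbon. Neither structure carries a formal charge. Each of C2, C4, C6 and C7 stands in two of the four bonds that change, and no other atom stands in any of them. The bonds of the pyridine ring and the bond joining it to C4 stay as drawn.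

The product has no four-membered ring. What is new in it is a diene: the double bonds C7-C4 and C2-C6, linked through the single bond C4-C2. C7 and C6 are now methylene ends, C2 bears its one hydrogen, and C4 bears the pyridine ring.

Both barriers count from the reactant at its lowest located minimum, at B3LYP-D3(BJ)/def2-SVP in the gas phase, with geometries and harmonic frequencies of that level; in this class one molecule passes through the saddle point. The energy that vibrations keep at absolute zero, the zero-point energy, differs between starting point and saddle point: that difference is added. The barrier goes from 35.4 kcal/mol in electronic energy to 33.6 kcal/mol with zero-point energy: by -1.8 kcal/mol. 208 reactions counted for the class: a median correction of -1.8 kcal/mol, four in five between -2.1 kcal/mol and -1.6 kcal/mol. Among these reactions a correction of -1.8 kcal/mol brought the electronic barrier to the one with zero-point energy, within a margin of 0.3 kcal/mol, in at least four cases in five. 35.4 kcal/mol less 1.8 kcal/mol leaves 33.6 kcal/mol; computed: 33.6 kcal/mol; the gap, 0.0 kcal/mol, lies inside the margin.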